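Start with what you can read off the drawing, the groups on and next to the reacting atoms: `c1ccc(C[N:9]=[N+:1]=[N-:2])cc1.C[C:4]1=[CH:6]C1>>C[C@@:4]12C[C@@H:6]1[N:9](Cc1ccccc1)[N:1]=[N:2]2`.

As drawn, from left to right, this step is a 1,3-dipolar cycloaddition of an azide to an alkene.

What do you have on the left? `[N-:2]=[N+:1]=[N:9]Cc1ccccc1` is benzyl azide: a chain of three nitrogens, N9, N1 and N2, with the benzyl group on N9, a formal plus on N1 and a formal minus on N2. Its partner, `C[C:4]1=[CH:6]C1`, is a cyclopropene, a three-membered carbon ring with its double bond between C4 and C6. C4 carries a methyl group, C6 carries one hydrogen, and both are bonded to the methylene carbon of the ring.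

And on the right? `C[C@@:4]12C[C@@H:6]1[N:9](Cc1ccccc1)[N:1]=[N:2]2` is a single bicyclic molecule: a ring of five atoms, C4, C6, N9, N1 and N2, shares the C4-C6 bond with the three-membered ring.

Which bonds are new? Two bonds form, N9-C6 and N2-C4. What is gone? C4-C6 drops to a single bond, N9-N1 drops to a single bond, and the formal charges on N1 and N2 are lost.

What sits at the new bonds? C4 now holds the methyl group, N2, C6 and the methylene carbon. C6 holds N9, C4, the methylene carbon and its hydrogen. N9 holds the benzyl group, N1 and C6.

The comparison is of electronic energies in the gas phase; by reaction energy is meant the difference between the separate, relaxed molecules of the two sides; the two levels differ in how the energy is computed, not in the structures: the geometries are those of B3LYP-D3(BJ)/def2-SVP. The reaction energy of this step is -54.0 kcal/mol at B3LYP-D3(BJ)/def2-SVP, -56.7 kcal/mol at ωB97M-V/def2-TZVP; the shift is -2.7 kcal/mol. Within the class, over 636 counted steps, the median shift is -2.8 kcal/mol and eight of ten fall between -3.9 kcal/mol and -1.6 kcal/mol; among those counted, this step lies inside that span. On a further step of the class, the class's rule gives that step's reaction energy at ωB97M-V/def2-TZVP as the one at B3LYP-D3(BJ)/def2-SVP less 2.8 kcal/mol, allowing 1.2 kcal/mol, as far as that span reaches from the median; what the margin covers is the shift's spread among the counted steps, not the error of either level. Worked on this step, -54.0 kcal/mol less 2.8 kcal/mol makes -56.8 kcal/mol; at ωB97M-V/def2-TZVP the calculation gives -56.7 kcal/mol; the two values lie 0.1 kcal/mol apart, inside the margin.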